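Start with what you can read off the drawing, before any number. Here is the first reaction: `CC[N:9]=[N+:5]=[N-:3].C[C:2]#[C:8]c1ccoc1>>CC[n:9]1[n:5][n:3][c:8](-c2ccoc2)[c:2]1C`. You see the azide `CC[N:9]=[N+:5]=[N-:3]` with an ethyl group on N9, and an alkyne with a methyl group on C2 and a 3-furyl ring on C8. Two bonds form, N9-C2 and N3-C8, and a ring of five atoms closes. Now the second reaction: `CC[N:9]=[N+:5]=[N-:3].C[C:2]#[C:8]C1OCCO1>>CC[n:9]1[n:5][n:3][c:8](C2OCCO2)[c:2]1C`. What has changed? One group: the 1,3-dioxolan-2-yl group stands on C8 in place of the 3-furyl ring. You should notice where it sits, directly on an atom where a new bond forms.

What should this change do? The forecaster reasoned that conjugation of the 3-furyl ring with the alkyne would lower the barrier. It argued that the 1,3-dioxolan-2-yl group would offer no such conjugation. In the forecaster's view the pull of the two oxygens would be too weak to compensate. The forecaster expected the 3-furyl member to have the lower barrier, and it guessed a figure for the gap.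

Energies are given in electronic energy at ωB97M-V/def2-TZVP//B3LYP-D3(BJ)/def2-SVP in the gas phase and a barrier is counted from the complex of the two partners, unless something else is named. On the order of the two members: the blind forecast that the 3-furyl member would have the lower barrier does not hold: the barrier in electronic energy above the complex of the two partners at ωB97M-V/def2-TZVP//B3LYP-D3(BJ)/def2-SVP in the gas phase for the 3-furyl member, 26.2 kcal/mol, is higher than that for the 1,3-dioxolan-2-yl member, 25.0 kcal/mol. The blind forecast of 2.0 kcal/mol for the gap by which the 3-furyl member would lie below the other, both barriers taken in electronic energy above the complex of the two partners at ωB97M-V/def2-TZVP//B3LYP-D3(BJ)/def2-SVP in the gas phase, came out 3.2 kcal/mol too large. What does the swap at C8 do to the barrier, then? The barrier in electronic energy above the complex of the two partners at ωB97M-V/def2-TZVP//B3LYP-D3(BJ)/def2-SVP in the gas phase of the 1,3-dioxolan-2-yl member lies 1.2 kcal/mol below that of the 3-furyl member.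

Now go to the transition states, one member at a time. The bond orders are of Wiberg's kind, in the IAO basis, at B3LYP-D3(BJ)/def2-SVP. Which bond do you ask about? You take N3-C8, the new bond at the carbon that carries the group, and beside it N9-C2, the new bond at the carbon that carries the methyl group. How do the two stand in the 3-furyl member? At the transition state of the 3-furyl member, N3-C8 and N9-C2 are about equally far along. And in the other member? N3-C8 and N9-C2 are about equally far along at the transition state of the 1,3-dioxolan-2-yl member.

How far has the path come at this point? The transition state is early in both members. Set the two members side by side, bond by bond: the two members are about the same in the mean share of their change in bond order that the two forming bonds have made, the share of its change in bond order that N9-C2 has made, the share of its change in bond order that N3-C8 has made and the synchronicity, all at the transition state.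

Where does each path end? The reaction energy in electronic energy between the minima at the two ends of the path at ωB97M-V/def2-TZVP//B3LYP-D3(BJ)/def2-SVP in the gas phase for the 1,3-dioxolan-2-yl member, -72.5 kcal/mol, is lower than that for the 3-furyl member, -69.5 kcal/mol.

And the barriers at the level used for the geometries? The 3-furyl member has a barrier of 22.6 kcal/mol in electronic energy above the complex of the two partners at B3LYP-D3(BJ)/def2-SVP in the gas phase for the 3-furyl member. The other member shows a barrier of 22.3 kcal/mol in electronic energy above the complex of the two partners at B3LYP-D3(BJ)/def2-SVP in the gas phase for the 1,3-dioxolan-2-yl member.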